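The reactant end of the path is `C[C@H](OC(F)(F)F)[CH:3]=[O+:4][BH3-:9]`, and the product end is `C[C@H](OC(F)(F)F)[CH2:3][O:4][BH2:9]`. In the reactant, C3 is doubly bonded to O4, and O4 carries the formal positive charge. O4 is also bonded to B9, which carries the formal negative charge and three hydrogens, one of them H9. Besides O4, C3 has two neighbours: one hydrogen and a stereocentre that bears a methyl group and a trifluoromethoxy group. That group is joined to the stereocentre through its oxygen, and its carbon holds three fluorines. In the product, the former H9 is bonded to C3, which now bears two hydrogens. O4 is joined by single bonds to C3 and B9, and no atom carries a formal charge. B9 has four bonds in the reactant and three in the product; C3 has three neighbours in the reactant and four in the product. As drawn, from left to right, this step is a hydride shift from boron to carbon in the Lewis adduct of a borane and a carbonyl compound.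

As drawn, H9-C3 forms and B9-H9 breaks, and C3-O4 drops to a single bond. B9, O4 and C3 form a chain in both structures, with O4 in the middle. H9 moves from one end of that chain to the other. No bond at the stereocentre changes as drawn. For the bonds followed here, the charges are IAO charges and the bond orders are of Wiberg's kind, in the IAO basis. What follows is electronic energy at B3LYP-D3(BJ)/def2-SVP in the gas phase wherever nothing else is named, with each barrier counted from the minimum at the reactant end of the path.

Where does the transition state lie along the path? The transition state comes at 8% of the stretch of the path in which the bonds change. The bonds to look at there are H9-C3 and B9-H9. At 8% of the stretch of the path in which the bonds change the electronic energy at B3LYP-D3(BJ)/def2-SVP in the gas phase is 14.3 kcal/mol above the minimum at the reactant end of the path, with H9-C3 at 2.09 Å (bond order 0.06), B9-H9 at 1.24 Å (0.88). How high is the barrier on this path? The calculation gives a barrier of 14.3 kcal/mol in electronic energy above the minimum at the reactant end of the path at B3LYP-D3(BJ)/def2-SVP in the gas phase. Beside it stands a barrier of 12.9 kcal/mol in electronic energy above the minimum at the reactant end of the path at ωB97M-V/def2-TZVP//B3LYP-D3(BJ)/def2-SVP in the gas phase. How far have the bond changes come at the transition state? Judged by how far the bond changes have come at the transition state, 8% on average (under 40% early, over 60% late), the transition state is early; the per cent of the stretch says where it lies on the way, which is another measure. Along the path the bonds change in one stage.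

Which energy belongs to the geometry with H9 between B9 and C3? At 48% of the stretch of the path in which the bonds change the electronic energy at B3LYP-D3(BJ)/def2-SVP in the gas phase is 0.9 kcal/mol above the minimum at the reactant end of the path, with H9-C3 at 1.39 Å (bond order 0.48), B9-H9 at 1.40 Å (0.40). Next come the same two bonds, H9-C3 and B9-H9, once again. At 98% of that stretch the energy is -20.1 kcal/mol, with H9-C3 at 1.12 Å (bond order 0.88), B9-H9 at 2.01 Å (0.04). At 98% of that stretch the path is not yet at its end: the energy there lies 22.7 kcal/mol above the minimum at the product end of the path. Between the two minima, the calculation puts a reaction energy of -42.8 kcal/mol in electronic energy between the minima at the two ends of the path at B3LYP-D3(BJ)/def2-SVP in the gas phase.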